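The bonds to be made and broken are read from the drawn reaction `F[C:5]F.CCC[C:4](C)=[CH2:1]>>CCC[C@@:4]1(C)[C:5](F)(F)[CH2:1]1`. The step drawn here, read from left to right, is an addition of a singlet carbene to an alkene (cyclopropanation). The left side holds two molecules: difluorocarbene, drawn as `F[C:5]F`, whose carbon C5 carries two fluorine atoms and has two bonds, and a terminal alkene, drawn as `CCC[C:4](C)=[CH2:1]`, with its double bond between C1 and C4. The right side holds one molecule, `CCC[C@@:4]1(C)[C:5](F)(F)[CH2:1]1`, a difluorocyclopropane whose ring has three carbon atoms. Two bonds form, C5-C1 and C5-C4, both from the same atom. No bond is lost outright: C1-C4 drops to a single bond and remains a side of the new ring. C1 is a methylene end with two hydrogens, and C4 bears a methyl group and a propyl group. C4 has four different groups in the product and is a stereocentre, drawn as one enantiomer. Each reaction energy is the difference between the separate, relaxed molecules of the two sides: what the product side has, less what the reactant side has; throughout this class two molecules become one; the geometries, the harmonic frequencies and the energies all come from one level, B3LYP-D3(BJ)/def2-SVP in the gas phase; 298.15 K, every species an ideal gas at 1 atm. For this step the calculation gives a reaction energy of -55.9 kcal/mol in electronic energy and of -39.4 kcal/mol in free energy: its correction is +16.5 kcal/mol. By itself the entropy term is +13.5 kcal/mol: of two molecules' translation and rotation only one molecule's is left in the product; zero-point energy and thermal enthalpy make up the other +3.0 kcal/mol of the correction. For the 22,021 computed steps of whatever class in which two molecules become one, the largest with 28 non-hydrogen atoms, the median of the corrections is +18.1 kcal/mol and four in five fall between +16.1 kcal/mol and +19.7 kcal/mol; so a step of no known class is estimated by its electronic reaction energy plus 18.1 kcal/mol, with 2.0 kcal/mol as the margin. That count is mostly of cycloadditions, though, and a whole class of any kind can lie outside its margin, often at about 15 kcal/mol. The 134 steps counted for this class have their median correction at +16.7 kcal/mol, and four in five of the corrections lie between +16.1 kcal/mol and +17.2 kcal/mol; this step lies inside that range. The finer rule puts the reaction energy in free energy of a further step of the class at its electronic reaction energy plus 16.7 kcal/mol, margin 0.6 kcal/mol (how far that range reaches from its median); what the margin covers is the correction's spread, not the error of a reaction energy. On this step, by the count of molecules alone, -55.9 kcal/mol plus 18.1 kcal/mol gives -37.8 kcal/mol, 1.6 kcal/mol from the computed -39.4 kcal/mol: inside the count's margin of 2.0 kcal/mol. The class's rule yields -55.9 kcal/mol plus 16.7 kcal/mol, that is -39.2 kcal/mol, and leaves 0.2 kcal/mol to the computed -39.4 kcal/mol: inside the class's margin of 0.6 kcal/mol; here the class's rule comes nearer.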